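Question: for the rearrangement `C[O:8][C@:5](C)(N)[CH2:4][CH2:1]C>>C[O:8][CH2:4][C@:5](C)(N)[CH2:1]C`, what does the transition state look like, and how high is the barrier?

The forecaster pictured a swap of two groups across the link between C4 and C5. As drawn, the reactant `C[CH2:1][CH2:4][C@@:5](C)(N)[O:8]C` carries the methoxy oxygen O8 on C5, next to a methyl group and an amino group, while C4 carries the ethyl carbon C1. In the product `C[CH2:1][C@@:5](C)(N)[CH2:4][O:8]C` the two have changed places. C5-O8 breaks and C4-C1 breaks; C4-O8 forms and C5-C1 forms. The reacting atoms make a ring of four atoms at the transition state.

The forecaster reasoned that each migrating group would have to bridge both carbons in the same step. It reasoned that nothing leaves, that no charge separates and that no radical forms, so the whole cost would be that of stretching two single bonds while their replacements are only partly made. The forecaster judged a closed-shell exchange of this kind in a ring with four electrons to be electronically unfavourable. The amino group on C5 was expected to soften this only mildly, by donating into the carbon that gives up its oxygen. The ethyl group was thought to be a poor migrator compared with hydrogen. From all this the forecaster expected a very high barrier.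

On the position of the transition state, the forecaster argued that reactant and product hold the same kinds of bonds, an ether and an amine on saturated carbons. The step should then be close to thermoneutral, and the transition state should sit centrally. For a central exchange the forecaster expected C4-C1 to be clearly stretched beyond an ordinary single bond. It expected the new C4-O8 contact to be the shorter of the two, since oxygen was thought to be the smaller atom.

Now the calculation, geometry before energy. The carbon-carbon bond that opens starts with C4-C1 measuring 1.53 Å at the reactant end of the path, and the optimised saddle point has C4-C1 measuring 2.05 Å at the transition state. The forecast of 2.15 Å for C4-C1 was 0.10 Å too long, which counts as a hit. The new carbon-oxygen bond appears there with C4-O8 measuring 2.00 Å, on the way to C4-O8 measuring 1.41 Å at the product end of the path. As to this distance, the blind forecast of 2.00 Å for C4-O8 at the transition state was exactly right, which counts as a hit. The remaining two edges of the ring show C5-O8 measuring 2.39 Å and C5-C1 measuring 2.26 Å.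

How far has each bond come? A word on definitions: the charges are IAO charges and the bond orders are of Wiberg's kind, in the IAO basis, at B3LYP-D3(BJ)/def2-SVP. For the two bonds that open, C5-O8 has covered 91% of the way to its product bond order at the transition state, and C4-C1 has covered 57% of the way to its product bond order. For the two bonds that close, C4-O8 has covered 31% of the way to its product bond order, and C5-C1 has covered 26% of the way to its product bond order. Over the whole ring, the four forming and breaking bonds have made 51% of their change in bond order on average. Where the saddle point lies on the path: the blind forecast that the transition state would be central holds: this is a central transition state.

Oxygen carries a charge of -0.42 e on O8 at the reactant end of the path and a charge of -0.67 e on O8 at the transition state. The forecaster's guess that no charge separates does not hold there.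

Last comes the energy, under this convention: unless something else is named, an energy here is an electronic energy at ωB97M-V/def2-TZVP on geometries from B3LYP-D3(BJ)/def2-SVP in the gas phase, and a barrier is counted from the minimum at the reactant end of the path. Between the two minima the computed result is a reaction energy in electronic energy between the minima at the two ends of the path at ωB97M-V/def2-TZVP//B3LYP-D3(BJ)/def2-SVP in the gas phase that comes to 3.3 kcal/mol. The climb to the four-membered saddle point comes out as a 93.0 kcal/mol barrier in electronic energy above the minimum at the reactant end of the path at ωB97M-V/def2-TZVP//B3LYP-D3(BJ)/def2-SVP in the gas phase. The blind forecast of 68.0 kcal/mol for the barrier in electronic energy above the minimum at the reactant end of the path at ωB97M-V/def2-TZVP//B3LYP-D3(BJ)/def2-SVP in the gas phase was 25.0 kcal/mol too low.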